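At the reactant end of the path, before any bond has started to change, the two molecules stand as on the left of this scheme: `CC[CH:1]=[N+:3]=[N-:4].O=[N+]([O-])c1cccc(C[C:6]#[CH:7])c1>>CC[C@@H:1]1[N:3]=[N:4][C:6](Cc2cccc([N+](=O)[O-])c2)=[CH:7]1`.

The step drawn here, read from left to right, is a 1,3-dipolar cycloaddition of a diazo compound to an alkyne.

In the first molecule, C1 carries an ethyl group and one hydrogen and is joined to N3, and N3 is joined to the terminal N4. N3 bears a positive formal charge and N4 a negative one. The second molecule ends in the triple bond C7-C6. C7 carries a hydrogen, and C6 carries a methylene group that leads to a benzene ring with a nitro group in the meta position. That ring and its nitro group are drawn alike on both sides of the scheme.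

C1 and N4 are the two ends of the diazo unit, and C7 and C6 are the two ends of the triple bond. Two bonds form, C1-C7 and N4-C6, so a ring closes. The product as drawn holds a ring of five atoms. On the right of the scheme, C1-N3 is a single bond, C7-C6 is a double bond, and C1 is a ring carbon with the ethyl group and one hydrogen.

The level is B3LYP-D3(BJ)/def2-SVP in the gas phase, the energies are given in electronic energy and a barrier is counted from the complex of the two partners, unless something else is named. In addition, by bond order is meant the Wiberg bond order in the IAO basis.

Take C1 and C7, and N4 and C6: how far apart are these pairs of atoms at the opening of the stretch in which the bonds change, and what is the energy there? In the calculation, once 3% of the stretch of the path in which the bonds change lies behind, the electronic energy at B3LYP-D3(BJ)/def2-SVP in the gas phase has come to 11.3 kcal/mol above the complex of the two partners; C1-C7 measures 2.56 Å (bond order 0.07), N4-C6 measures 2.67 Å (0.05).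

Where on the path does the transition state lie? 31% of the stretch of the path in which the bonds change lies before the transition state.

How far have the two forming bonds come in bond order at that point? At the transition state the two forming bonds stand, on average, at 26% of their change in bond order; under 40% counts as early and over 60% as late, so it is early; the per cent of the stretch measures something else, the place on the way.

How high does the transition state stand? The calculation gives an 18.1 kcal/mol barrier in electronic energy above the complex of the two partners at B3LYP-D3(BJ)/def2-SVP in the gas phase, and beside it stands a 19.5 kcal/mol barrier in electronic energy above the complex of the two partners at ωB97M-V/def2-TZVP//B3LYP-D3(BJ)/def2-SVP in the gas phase.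

The path has a single stage.

What do the distances C1-C7 and N4-C6 come to beyond the transition state, and what is the energy at that stage? On the computed path, once 76% of the stretch of the path in which the bonds change lies behind, the electronic energy at B3LYP-D3(BJ)/def2-SVP in the gas phase has come to 15.8 kcal/mol below the complex of the two partners; C1-C7 measures 1.66 Å (bond order 0.91), N4-C6 measures 1.89 Å (0.75).

The point at 76% of that stretch is not the path's end: its energy stands 32.0 kcal/mol above the minimum at the product end of the path. For the step as a whole, the calculation yields a reaction energy of -47.8 kcal/mol in electronic energy between the minima at the two ends of the path at B3LYP-D3(BJ)/def2-SVP in the gas phase.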